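In `Br[C:3]([CH:2]=[CH2:5])=[CH2:9].COCC[CH:4]=[O:7]>>COCC[C@H:4]1[CH2:5][CH:2]=[C:3](Br)[CH2:9][O:7]1`, a four-carbon chain with two double bonds carries a bromine on C3, the inner carbon next to the methylene end C9. Its neighbour C2, next to the other methylene end C5, bears a hydrogen. In the other molecule C4 is a carbonyl carbon: it holds a hydrogen and a two-carbon chain that ends in a methoxy group, and O7 is doubly bonded to it.

Which bonds must change to reach the drawn product? C5-C4 forms and C9-O7 forms, so a six-membered ring closes, with the bromine still on C3. C2-C3 rises to a double bond, while C5-C2, C3-C9 and C4-O7 each drop to a single bond. The step drawn here, read from left to right, is a hetero-Diels-Alder reaction of a diene with a heterodienophile.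

Where does the description of the path come from? The saddle point and the minima on both sides were optimised at B3LYP-D3(BJ)/def2-SVP in the gas phase, and every other level here is a single point on those geometries. At the saddle point the reacting atoms form a ring of six atoms, and the shape is endo.

How high is the barrier at the level of the geometry, and what does the step release or cost from end to end? Energies are given in electronic energy at B3LYP-D3(BJ)/def2-SVP in the gas phase and a barrier is counted from the separated molecules, unless something else is named. For the step as drawn, the calculation finds a barrier of 21.4 kcal/mol at B3LYP-D3(BJ)/def2-SVP in the gas phase, in electronic energy, above the separated molecules. Across the whole step comes a -29.1 kcal/mol reaction energy at B3LYP-D3(BJ)/def2-SVP in the gas phase, in electronic energy, between the separate, relaxed molecules of the two sides.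

What becomes of these numbers once the dispersion term is taken out of the energy? A single point yields a barrier of 29.1 kcal/mol at B3LYP/def2-SVP//B3LYP-D3(BJ)/def2-SVP in the gas phase, in electronic energy, above the separated molecules. Beside it stands a -23.3 kcal/mol reaction energy at B3LYP/def2-SVP//B3LYP-D3(BJ)/def2-SVP in the gas phase, in electronic energy, between the separate, relaxed molecules of the two sides. At B3LYP-D3(BJ)/def2-SVP, in electronic energy, the D3(BJ) dispersion term lowers the barrier, counted from the separated molecules, by 7.7 kcal/mol.

What, then, of PBE0-D3(BJ)/def2-SVP, the remaining level? This single point brings a barrier of 19.5 kcal/mol at PBE0-D3(BJ)/def2-SVP//B3LYP-D3(BJ)/def2-SVP in the gas phase, in electronic energy, above the separated molecules. For the two ends of the step it brings a -37.6 kcal/mol reaction energy at PBE0-D3(BJ)/def2-SVP//B3LYP-D3(BJ)/def2-SVP in the gas phase, in electronic energy, between the separate, relaxed molecules of the two sides. From B3LYP-D3(BJ)/def2-SVP to PBE0-D3(BJ)/def2-SVP//B3LYP-D3(BJ)/def2-SVP the barrier, counted from the separated molecules, falls by 1.9 kcal/mol; both barriers are in electronic energy in the gas phase.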